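`COC(=O)C[n:5]1[n:6][n:7][c:3](C(F)(F)F)[n:4]1`

The bonds C3-N7 and N5-N6 have to break in this step, and no bond has to form between atoms that are apart in the reactant. Both of these bonds lie in the same ring, and between them they cut the neighbouring pair N6 and N7 out of it.

The reactant is `COC(=O)Cn1nnc(C(F)(F)F)n1`, with the labels `COC(=O)C[n:5]1[n:6][n:7][c:3](C(F)(F)F)[n:4]1`. It is a tetrazole: a five-membered ring of four nitrogen atoms and one carbon atom, with two substituents on it. Going round the ring, the atoms run N5, N6, N7, C3, N4, and N4 is bonded back to N5. N5 carries the side chain: a methylene carbon stands directly on N5, the carbonyl carbon of a methyl ester stands on that methylene carbon, and the methoxy group closes the chain. C3, the one carbon of the ring, carries the trifluoromethyl group. N4, N6 and N7 carry no substituent.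

N6 and N7 leave as dinitrogen, `N#N`, drawn with a triple bond between them. The other product is `COC(=O)C[N-][N+]#CC(F)(F)F`, with the labels `COC(=O)C[N-:5][N+:4]#[C:3]C(F)(F)F`, a nitrile imine. It is an open chain that runs from the trifluoromethyl group through C3, N4 and N5 to the side chain. C3 and N4 are drawn with a triple bond between them, N4 bears a formal positive charge, N5 bears a formal negative charge, and the two charges cancel across the neutral molecule. The trifluoromethyl group stays on C3, now at the carbon end of the chain. The ester side chain stays on N5, at the nitrogen end, with its methylene carbon, ester group and methoxy group as drawn in the reactant.

39 reactions that we have computed ourselves make up a card of this reaction's class: each, as drawn, a loss of dinitrogen from a 2,5-disubstituted tetrazole to a nitrile imine, each with a path that joins its two ends; all of them have an acceptor group, an alkyl group or a substituted alkyl group as their varied group. At ωB97M-V/def2-TZVP//B3LYP-D3(BJ)/def2-SVP in the gas phase, all energies are electronic; a barrier counts from the minimum at the reactant end of the path. The card's barriers have a median of 51.5 kcal/mol; eight of ten lie between 45.7 kcal/mol and 52.9 kcal/mol. As an estimate for a member left out, the median of the others has a mean absolute error of 2.3 kcal/mol; for 79% of the members it lies within two kcal/mol. Left out in its turn, this reaction is given 51.5 kcal/mol. The barrier from the calculation itself is 50.7 kcal/mol. Against the card's middle eight tenths this barrier lies inside the span. The estimate is 0.8 kcal/mol too high; this miss is smaller than the card's mean error, 2.3 kcal/mol. At the saddle point, C3-N7: between 1.78 Å and 1.83 Å in eight of ten of the card's reactions, 1.81 Å by the card's estimate, 1.80 Å in the calculation; N5-N6: between 2.13 Å and 2.26 Å in eight of ten of the card's reactions, 2.16 Å by the card's estimate, 2.26 Å in the calculation. The saddle point is late, judged by how far the bond changes have come.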